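Can you walk me through this step and tell me how high its barrier is?

Gladly. Start with the reactant, `C[N+:5](=[CH2:7])[CH-:8]/[CH:1]=[C:9](/c1ccccn1)[CH3:3]`. N5 carries a methyl group, the methylene carbon C7 through a double bond, and C8. The formal positive charge stands on N5 and the formal negative charge on C8. C8 is joined to C1, C1 is double-bonded to C9, and C9 holds a pyridine ring and the methyl carbon C3 with its hydrogen H3. Now the product, `C[N:5]([CH3:7])/[CH:8]=[CH:1]\[C:9](c1ccccn1)=[CH2:3]`: the former H3 sits on C7, N5 carries two methyl groups, and C3 is a methylene end on C9.

The step drawn here, read from left to right, is a [1,6] shift of hydrogen from a methyl group, cis to the dipole on the far carbon of the vinyl group, to the methylene end of a vinyl azomethine ylide, giving an N-methyl-1-aminodiene.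

Reading the two drawings side by side, H3-C7 forms and H3-C3 breaks. C3-C9 rises to a double bond, C1-C8 rises to a double bond, C9-C1 drops to a single bond and N5-C7 drops to a single bond.

That leaves several questions. How long are the two bonds to H3 at the transition state? How far has each come? Where does that point lie between the two ends of the path? What charge does the travelling hydrogen carry?

Take the lengths. The optimised saddle point has lengths of 1.49 Å for H3-C7 and 1.28 Å for H3-C3 at the transition state. For comparison, the ends of the path have H3-C3 measuring 1.12 Å at the reactant end of the path and H3-C7 measuring 1.11 Å at the product end of the path.

For the progress of each bond we need a common measure: charges are IAO charges and bond orders are Wiberg bond orders in the IAO basis, at B3LYP-D3(BJ)/def2-SVP. The transition state has an H3-C7 bond order of 0.37 at the transition state and an H3-C3 bond order of 0.57. H3-C7 stands at 36% of its change in bond order, and H3-C3 stands at 37% of its change in bond order. Put as a comparison, H3-C3 and H3-C7 are about equally far along at the transition state.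

What about the chain between the two carbons? Of the bonds drawn single in the reactant, the saddle point has a C3-C9 bond order of 1.26 at the transition state and a C1-C8 bond order of 1.47. Of those drawn double there, it has a C9-C1 bond order of 1.36 and an N5-C7 bond order of 1.23.

As for the position on the path, the saddle point is early, and the path has a single stage.

The travelling hydrogen comes next. The calculation has H3 with a charge of 0.12 e at the reactant end of the path and H3 with a charge of 0.13 e at the transition state.

Now your question on the height. What follows is electronic energy at ωB97M-V/def2-TZVP on geometries from B3LYP-D3(BJ)/def2-SVP in the gas phase, with each barrier counted from the reactant at its lowest located minimum, wherever nothing else is named. The calculation finds a barrier that comes to 9.0 kcal/mol in electronic energy above the reactant at its lowest located minimum at ωB97M-V/def2-TZVP//B3LYP-D3(BJ)/def2-SVP in the gas phase.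

Does a polar continuum change that picture? At B3LYP-D3(BJ)/def2-SVP, in electronic energy, the SMD (solvation model based on density) continuum model of acetonitrile in place of the gas phase moves the barrier, counted from the reactant at its lowest located minimum, by 0.7 kcal/mol: the two values count as about the same.

And where does the step end? It comes with a -21.7 kcal/mol reaction energy in electronic energy between the reactant and the product, each at its lowest located minimum at ωB97M-V/def2-TZVP//B3LYP-D3(BJ)/def2-SVP in the gas phase.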